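`CC[C@:5](CC(=O)C(F)(F)F)([CH2:6]C)[S@:1](C)=[O:8]`

The bond H6-O8 has to form. The bonds H6-C6 and C5-S1 have to break, and the two sides of the drawing say where: `CC[C@:5](CC(=O)C(F)(F)F)([CH2:6]C)[S@:1](C)=[O:8]>>CC/[C:5](CC(=O)C(F)(F)F)=[CH:6]\C.C[S:1][OH:8]`. As drawn, from left to right, this step is a sulfoxide syn elimination. The left side is one molecule, a trifluoromethyl ketone whose chain runs through a methylene group to C5. C5 carries no hydrogen, and its bond to S1 ties the carbon skeleton to the sulfoxide group, where S1 bears a methyl group and the oxygen O8. C6 is the methylene carbon of one of the two ethyl groups on C5, and H6 is one of the two hydrogens on C6. The right side is two molecules. One is the alkene, a trifluoromethyl ketone again: H6-C6 and C5-S1 are gone, and C6-C5 rises to a double bond, leaving C6 with one hydrogen and its methyl group. On that double bond, as drawn, the methyl group on C6 stands on the same side as the ethyl group on C5. The other molecule is the small sulfur compound, in which the new bond H6-O8 puts a hydrogen on the oxygen. Sulfur and O8 stay joined, drawn with a double bond on the left and a single bond on the right. S1 is drawn as a stereocentre on the left, and is not one on the right; the stereo mark on C5 arises only because the label on C6 tells the otherwise identical ethyl groups apart. The class is one in which one molecule becomes two; energies, geometries and harmonic frequencies alike come from B3LYP-D3(BJ)/def2-SVP, gas phase; for both reaction energies the reactant side's energy is taken off the product side's: a difference between the separate, relaxed molecules of the two sides; free energies are for ideal gases at 298.15 K, each species at 1 atm. A correction of -18.1 kcal/mol leads from this step's reaction energy of 12.3 kcal/mol in electronic energy to -5.8 kcal/mol in free energy. By itself the entropy term is -16.0 kcal/mol: each of the two products has translation and rotation of its own, where the one reactant had a single share; the remaining -2.1 kcal/mol of the correction comes from zero-point energy and thermal enthalpy. Over all 8,144 computed steps in which one molecule becomes two, whatever their class, none larger than 24 non-hydrogen atoms, around a median of -15.1 kcal/mol, four in five of the corrections lie from -17.1 kcal/mol to -13.3 kcal/mol; where no class is known, take 15.1 kcal/mol off the electronic reaction energy and keep a margin of 2.0 kcal/mol. The margin is too narrow for some kinds of splitting, though, which take off about 18 kcal/mol. In this class by itself 93 steps are counted: a median correction of -15.5 kcal/mol, with four in five from -17.1 kcal/mol to -14.4 kcal/mol; this step lies under that range. Knowing the class sharpens the estimate: take 15.5 kcal/mol off the electronic reaction energy of a further step to reach the one in free energy, margin 1.6 kcal/mol, that range's farthest reach from its median; neither margin says how accurate a reaction energy is at this level: each measures the spread of the correction. For this step the count of molecules alone leads to -2.8 kcal/mol, the calculation to -5.8 kcal/mol: a gap of 3.0 kcal/mol, outside the count's margin of 2.0 kcal/mol. By the class's median, 12.3 kcal/mol less 15.5 kcal/mol, the estimate for this step is -3.2 kcal/mol: a gap of 2.6 kcal/mol to the computed -5.8 kcal/mol, outside the class's margin of 1.6 kcal/mol; the nearer estimate is the class's.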